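Start with the groups on the reacting atoms, and read them off the drawing: `[F:4][C:3][F:9].CC(C)(c1cccc(C#N)c1)[C:1]#[CH:7]>>CC(C)(c1cccc(C#N)c1)[C:1]1=[CH:7][C@@:3]1([F:4])[F:9]`. The step drawn here, read from left to right, is an addition of a singlet carbene to an alkyne (a cyclopropene forms).

What is the carbene? It is `[F:4][C:3][F:9]`, three atoms in all: C3 with F4 and F9 on it. C3 is drawn with those two bonds and nothing else, and the two fluorines are the only groups it carries.

And the alkyne? It is `[CH:7]#[C:1]C(C)(C)c1cccc(C#N)c1`, with the triple bond between C1 and C7 at the end of the chain. C7 is the terminal carbon and carries one hydrogen. C1 carries a carbon with four carbon neighbours: C1 itself, two methyl groups and a benzene ring. That ring has a cyano group meta to this attachment, so you count four bonds from C1 to the ring carbon that bears the cyano group.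

Which bonds change? Two bonds form, both at the carbene carbon: C3-C7 and C3-C1. C7-C1 is drawn as a triple bond on the left of the arrow and as a double bond on the right. F4-C3 and C3-F9 are drawn as single bonds on both sides. The methyl groups, the benzene ring and the cyano group appear on the right just as they do on the left.

What is new in the product, `CC(C)([C:1]1=[CH:7][C:3]1([F:4])[F:9])c1cccc(C#N)c1`? It has a three-membered ring of C1, C7 and C3, which holds the double bond C7-C1. C3 bears F4 and F9, C7 its hydrogen and C1 the carbon with the two methyl groups.

B3LYP-D3(BJ)/def2-SVP for energies, geometries and harmonic frequencies alike, ideal gases at 298.15 K and 1 atm each; in this class two molecules meet at the saddle point, and barriers count from the separated molecules. The Gibbs free energy of activation is the electronic barrier plus the changes in zero-point energy and thermal enthalpy, plus the entropy term, which is minus the temperature times the change in entropy. A correction of +12.2 kcal/mol leads from 3.8 kcal/mol in electronic energy to 16.0 kcal/mol in free energy. By itself the entropy term is +11.9 kcal/mol: two molecules that moved freely are one unit at the saddle point, and that motion is now vibration. In the 35 reactions counted for this class the median correction is +11.8 kcal/mol, four in five from +10.7 kcal/mol to +12.3 kcal/mol; here it lies inside that range. For a further reaction of the class: its electronic barrier plus 11.8 kcal/mol, margin 1.1 kcal/mol: enough in at least four of five counted reactions. Here: 15.6 kcal/mol by the sum, 16.0 kcal/mol by the calculation: 0.4 kcal/mol apart, inside the margin. On the same geometries the more reliable ωB97M-V/def2-TZVP gives this step an electronic barrier of 11.1 kcal/mol.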